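Start with what sits on the reacting atoms in `C1CCC(S[C:1]([O:8][CH2:9][CH:4]=[CH2:5])=[S:7])C1`. C1 is the carbon at the centre of the drawing: it has a double bond to S7, a single bond to O8, and a single bond to a third, unlabelled sulfur, and that sulfur carries a cyclopentane ring through one of the ring carbons. O8 carries an allyl chain, attached through its methylene carbon C9; C4 is the chain's middle carbon, with one hydrogen, and C5 is the methylene end of its double bond. The product side is `C1CCC(S[C:1](=[O:8])[S:7][CH2:5][CH:4]=[CH2:9])C1`. As drawn, from left to right, this step is a [3,3] rearrangement of an O-allylic thiono compound to the S-allylic thiolo compound, drawn as one step.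

Reading across the two drawings, S7-C5 forms and O8-C9 breaks. At the central carbon, C1-O8 rises to a double bond and S7-C1 drops to a single bond. In the chain, C9-C4 rises to a double bond and C4-C5 drops to a single bond. The product is an isomer of the reactant: its C1 is a carbonyl carbon with O8 as the carbonyl oxygen and two sulfurs as neighbours. The allyl chain sits on S7 through C5, and C9 is the methylene end of the new double bond. O8 has C1 as its one neighbour.

Reaction energies are differences between the reactant and the product, each at its lowest located minimum; the geometries come from B3LYP-D3(BJ)/def2-SVP and stay the same at both levels; the energies are electronic, in the gas phase. At B3LYP-D3(BJ)/def2-SVP this step's reaction energy is -18.1 kcal/mol; at ωB97M-V/def2-TZVP it is -20.0 kcal/mol: the reaction energy shifts by -1.9 kcal/mol. For this class (344 counted steps), the median shift is -1.3 kcal/mol, with eight of ten between -1.9 kcal/mol and -0.8 kcal/mol; this step, one of those counted, lies at the lower end of that span. For a further step in this class, its reaction energy at B3LYP-D3(BJ)/def2-SVP less 1.3 kcal/mol stands for the one at ωB97M-V/def2-TZVP, with a margin of 0.6 kcal/mol, that span's farthest reach from its median; what the margin covers is the shift's spread among the counted steps, not the error of either level. This step by the rule: -18.1 kcal/mol less 1.3 kcal/mol comes to -19.4 kcal/mol, against -20.0 kcal/mol at ωB97M-V/def2-TZVP, 0.6 kcal/mol away, inside the margin.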